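Two bonds have to be made and none broken outright in `C=C[C:2]#[N+:4][O-:7].CC(=O)[C:8]#[CH:6]>>C=C[c:2]1[n:4][o:7][cH:6][c:8]1C(C)=O`: C2-C8 and O7-C6. In the product, C2, N4, O7, C6 and C8 make up a ring of five atoms, with the vinyl group on C2 and the acetyl group on C8.

As drawn, from left to right, this step is a 1,3-dipolar cycloaddition of a nitrile oxide to an alkyne.

What has to be known about the climb between the two ends? A sceptic asks three things of any barrier: how high it is, in which kind of energy, and counted from where. A single figure settles none of these until its terms are named. Energies are given in electronic energy at ωB97M-V/def2-TZVP//B3LYP-D3(BJ)/def2-SVP in the gas phase and a barrier is counted from the separated molecules, unless something else is named.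

The saddle point of this step lies at a barrier that comes to 11.4 kcal/mol in electronic energy above the separated molecules at ωB97M-V/def2-TZVP//B3LYP-D3(BJ)/def2-SVP in the gas phase.

Does a bare electronic energy suffice? Zero-point motion is the next term to test, and the calculation has a barrier that comes to 12.3 kcal/mol in electronic energy with zero-point energy above the separated molecules at ωB97M-V/def2-TZVP//B3LYP-D3(BJ)/def2-SVP in the gas phase. At B3LYP-D3(BJ)/def2-SVP in the gas phase, electronic energy with zero-point energy in place of electronic energy moves the barrier, counted from the separated molecules, by 0.9 kcal/mol: the two values count as about the same.

What of the thermal terms? The enthalpy comes out as a barrier that comes to 11.8 kcal/mol in enthalpy above the separated molecules at ωB97M-V/def2-TZVP//B3LYP-D3(BJ)/def2-SVP in the gas phase.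

Free energy is the next test, and its harmonic form at the pressure standard brings a barrier that comes to 24.4 kcal/mol in free energy (harmonic, 1 atm) above the separated molecules at ωB97M-V/def2-TZVP//B3LYP-D3(BJ)/def2-SVP in the gas phase. At B3LYP-D3(BJ)/def2-SVP in the gas phase, free energy (harmonic, 1 atm) in place of electronic energy raises the barrier, counted from the separated molecules, by 13.0 kcal/mol.

Does the handling of the low modes matter? Their treatment gives a barrier that comes to 25.1 kcal/mol in free energy (low modes after Grimme, 1 atm) above the separated molecules at ωB97M-V/def2-TZVP//B3LYP-D3(BJ)/def2-SVP in the gas phase.

One convention is still open. A standard state fixes the concentration at which every dissolved species is taken to stand when its free energy is counted. On the molar footing, the harmonic treatment yields a barrier that comes to 22.5 kcal/mol in free energy (harmonic, 1 M) above the separated molecules at ωB97M-V/def2-TZVP//B3LYP-D3(BJ)/def2-SVP in the gas phase. The low-mode treatment on that footing yields a barrier that comes to 23.2 kcal/mol in free energy (low modes after Grimme, 1 M) above the separated molecules at ωB97M-V/def2-TZVP//B3LYP-D3(BJ)/def2-SVP in the gas phase.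

Every count so far has started from the separated molecules. What if it starts from the complex that the two partners form? That zero gives a barrier that comes to 18.0 kcal/mol in electronic energy above the complex of the two partners at ωB97M-V/def2-TZVP//B3LYP-D3(BJ)/def2-SVP in the gas phase. In free energy, the same zero brings a barrier that comes to 20.1 kcal/mol in free energy (harmonic, 1 M) above the complex of the two partners at ωB97M-V/def2-TZVP//B3LYP-D3(BJ)/def2-SVP in the gas phase.

How far apart do the two zeros lie at the level of the geometry? Counted from the complex of the two partners the barrier in electronic energy at B3LYP-D3(BJ)/def2-SVP in the gas phase is 9.2 kcal/mol higher than counted from the separated molecules. Keep basis-set superposition in mind: with a double-zeta basis, partners that sit close use each other's basis functions, so the complex and the saddle point both come out a few kcal/mol too low relative to the separated molecules.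

Where does the step lead? The path ends with a reaction energy that comes to -75.3 kcal/mol in electronic energy between the minima at the two ends of the path at B3LYP-D3(BJ)/def2-SVP in the gas phase. The final figure is a reaction energy that comes to -80.5 kcal/mol in electronic energy between the minima at the two ends of the path at ωB97M-V/def2-TZVP//B3LYP-D3(BJ)/def2-SVP in the gas phase.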